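`CS[C:6](=[S:4])[O:7][c:5]1ccccc1OC(C)C>>CS[C:6]([S:4][c:5]1ccccc1OC(C)C)=[O:7]`

`CS[C:6](=[S:4])[O:7][c:5]1ccccc1-c1ccc(Br)cc1>>CS[C:6]([S:4][c:5]1ccccc1-c1ccc(Br)cc1)=[O:7]`

Each of the two reactions drawn here, read from left to right, is a 1,3 shift of an aryl group from oxygen to sulfur in O-aryl thiono compounds.

The single change between the two structures is one substituent on the benzene ring that takes part in the reaction: an isopropoxy group in the isopropoxy member, a 4-bromophenyl group in the 4-bromophenyl member. Each reactant has a central carbon, C6, that carries three groups: a sulfur atom bearing a methyl group, a double bond to S4, and a single bond to O7. O7 in turn is joined to C5, a carbon of the benzene ring. In both reactions the new bond C5-S4 forms and C5-O7 breaks. As drawn, C6-S4 drops to a single bond and O7-C6 rises to a double bond. The varied substituent stands on the ring carbon next to C5, and neither that ring carbon nor the substituent has a bond that forms or breaks. In the isopropoxy member, this ring carbon is bonded to the oxygen atom of the isopropoxy group. In the 4-bromophenyl member, it is bonded directly to a second benzene ring, which carries bromine at the position opposite that link. Each product has C6 as a carbonyl carbon, double-bonded to O7 and single-bonded to S4 and to the sulfur atom bearing the methyl group, while S4 is bonded to C5 of the ring.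

No structure is optimised anew for either level: the geometries are those of B3LYP-D3(BJ)/def2-SVP; the kind of energy and the medium stay the same throughout: electronic energy, in the gas phase; no lower barrier is named where the two lie within 1.0 kcal/mol; for either member a barrier is the height above the reactant at its lowest located minimum.

The isopropoxy member comes to a barrier of 41.5 kcal/mol at B3LYP/def2-SVP, the 4-bromophenyl member to one of 40.1 kcal/mol; the 4-bromophenyl member's is the lower by 1.4 kcal/mol.

At B3LYP-D3(BJ)/def2-SVP the calculation gives 42.8 kcal/mol for the isopropoxy member and 40.8 kcal/mol for the 4-bromophenyl member, a gap of 2.0 kcal/mol with the 4-bromophenyl member as the lower.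

Set against B3LYP/def2-SVP, B3LYP-D3(BJ)/def2-SVP moves the isopropoxy member's barrier by +1.3 kcal/mol and the 4-bromophenyl member's by +0.7 kcal/mol; the gap, the 4-bromophenyl member's barrier less the isopropoxy member's, goes from -1.4 kcal/mol to -2.0 kcal/mol: a move of 0.6 kcal/mol.

Taking the counted pairs of the class together, 160 pairs of 145 reactions, the same change of level moves a barrier by 0.3 kcal/mol in the median and a pair's gap by 0.1 kcal/mol, sizes without sign; eight of ten gaps move by 0.5 kcal/mol or less; the order that is called at B3LYP/def2-SVP, in 48 pairs, stands at B3LYP-D3(BJ)/def2-SVP in 39, is turned round in none and is too close to call in 9; this pair is among those counted.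

Should a further pair of this class come up, the gap at B3LYP/def2-SVP stands for the gap at B3LYP-D3(BJ)/def2-SVP, give or take 0.5 kcal/mol in eight cases of ten; against a gap's 0.1 kcal/mol, a barrier's own median move is 0.3 kcal/mol: twice as much or more; the 0.5 kcal/mol comes from the spread of the gaps' moves and says nothing of the error of either level.

This pair's own move of the gap, 0.6 kcal/mol, lies beyond the 0.5 kcal/mol that covers eight cases of ten; and the order stands: the lower barrier is the 4-bromophenyl member's at B3LYP/def2-SVP and at B3LYP-D3(BJ)/def2-SVP.

How often such an estimate holds was counted on some computed cases of the class; for further cases it may hold less often.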